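What can be trusted before any calculation is what the drawings show. Each member joins a diene, here `C=C/C=C/C#N` for the cyano member, to the amide `C=CC(=O)N(C)C`, as in `N#C/[CH:6]=[CH:4]/[CH:7]=[CH2:5].CN(C)C(=O)[CH:2]=[CH2:9]>>CN(C)C(=O)[C@@H:2]1[CH2:5][CH:7]=[CH:4][C@H:6](C#N)[CH2:9]1`. The group that varies sits on C6, a terminal carbon of the diene, and the opposite terminus, C5, is a methylene end. On the amide, C2 bears the dimethylamide group and C9 is a methylene end. Two bonds form, C5-C2 and C6-C9, and the reacting atoms make a ring of six atoms at the transition state. C7-C4 rises to a double bond. C5-C7 drops to a single bond, C4-C6 drops to a single bond, and C2-C9 drops to a single bond. The varied group therefore stands directly on a reacting atom, and that atom bonds to C9.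

The other dienes are `[CH2:5]=[CH:7]/[CH:4]=[CH:6]/SC` for the methylthio member, `[CH2:5]=[CH:7]/[CH:4]=[CH:6]/C` for the methyl member and `[CH2:5]=[CH:7]/[CH:4]=[CH:6]/Cl` for the chloro member. The atom bound to C6 sorts them into two pairs. In the cyano and methyl members it is a carbon of the group. In the methylthio and chloro members it is sulfur and chlorine.

What does a change on C6 do to the height of the barrier? The drawings leave that open, and an energy scale has to be fixed before it can be answered: energies are given in electronic energy at ωB97M-V/def2-TZVP//B3LYP-D3(BJ)/def2-SVP in the gas phase, unless something else is named, and a barrier is counted from the separated molecules. In the calculation, in rising order of the barrier in electronic energy above the separated molecules at ωB97M-V/def2-TZVP//B3LYP-D3(BJ)/def2-SVP in the gas phase: the methylthio member, 16.6 kcal/mol, and the cyano member, 16.8 kcal/mol, and the chloro member, 17.0 kcal/mol, and the methyl member, 17.3 kcal/mol, about the same. Across the four, the values span a range of 0.7 kcal/mol between the lowest and the highest value of the barrier in electronic energy above the separated molecules at ωB97M-V/def2-TZVP//B3LYP-D3(BJ)/def2-SVP in the gas phase in the series.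

A barrier alone describes no structure, so what has to be known next is a distance. How far apart are C5 and C2 at the saddle point? For the optimised structures, in rising order of the length of C5-C2 at the transition state: the cyano member, 2.28 Å, and the methylthio member, 2.29 Å, about the same; the chloro member, 2.36 Å, and the methyl member, 2.38 Å, about the same.

That is one new bond of two, and the second belongs beside it. Within single structures, C6-C9 at the transition state of the cyano member, 2.20 Å, is shorter than C5-C2, 2.28 Å, and C5-C2 at the transition state of the methylthio member, 2.29 Å, is longer than C6-C9, 2.16 Å. Likewise, C5-C2 at the transition state of the methyl member, 2.38 Å, is longer than C6-C9, 2.12 Å, and C5-C2 at the transition state of the chloro member, 2.36 Å, is longer than C6-C9, 2.13 Å.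

Bonding needs its own measure beyond a distance: the bond orders are of Wiberg's kind, in the IAO basis, at B3LYP-D3(BJ)/def2-SVP. How much of the change has happened at the saddle point? On average the two forming bonds stand at 36% of their change in bond order at the transition state of the cyano member, and on average the two forming bonds stand at 38% of their change in bond order at the transition state of the methylthio member. On average the two forming bonds stand at 37% of their change in bond order at the transition state of the methyl member, and on average the two forming bonds stand at 36% of their change in bond order at the transition state of the chloro member.

Where does that place the saddle point on the way from reactants to product? The transition state is early in all four members.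

One question remains: how evenly do the two bonds change? The calculation assigns a synchronicity of 0.94 at the transition state of the cyano member and a synchronicity of 0.90 at the transition state of the methylthio member. Alongside these stand a synchronicity of 0.83 at the transition state of the methyl member and a synchronicity of 0.85 at the transition state of the chloro member.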